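Swap the 4-bromophenyl group on an aldehyde for a fluoro group: what happens to the barrier when that aldehyde closes a ring with a nitro-bearing diene?

Start with the drawing for the 4-bromophenyl member, `O=[N+]([O-])/[CH:2]=[CH:4]/[CH:1]=[CH2:5].Brc1ccc(C[CH:3]=[O:6])cc1>>O=[N+]([O-])[C@H:2]1[CH:4]=[CH:1][CH2:5][O:6][C@H:3]1Cc1ccc(Br)cc1`, and put the fluoro member beside it, `O=[N+]([O-])/[CH:2]=[CH:4]/[CH:1]=[CH2:5].FC[CH:3]=[O:6]>>O=[N+]([O-])[C@H:2]1[CH:4]=[CH:1][CH2:5][O:6][C@H:3]1CF`. Read them from the diene, `[CH2:5]=[CH:1]/[CH:4]=[CH:2]/[N+](=O)[O-]`, which is the same in both. C2 carries the nitro group and C5 is the methylene end. The aldehyde brings C3 and O6. Two bonds form: C2-C3 is one new bond and C5-O6 is the other. C3-O6 drops to a single bond, C2-C4 and C1-C5 drop to single bonds, and C4-C1 rises to a double bond. The new ring holds six atoms: C2, C4, C1, C5, O6 and C3.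

Now find the change. It sits on the aldehyde, on the methylene carbon joined to C3. That methylene carbon gains no bond and loses none, but its neighbour C3 gains one. The group therefore stands next to a reacting atom, on the outside of the new ring. Two questions come from that position. Does the barrier respond to a swap made there? And what do the bonds at the transition state look like in each member?

Unless something else is named, barriers are counted from the separated molecules and given in electronic energy, in the gas phase, at ωB97M-V/def2-TZVP//B3LYP-D3(BJ)/def2-SVP. In the calculation, going from the 4-bromophenyl member to the fluoro member raises the barrier in electronic energy above the separated molecules at ωB97M-V/def2-TZVP//B3LYP-D3(BJ)/def2-SVP in the gas phase by 2.8 kcal/mol, from 20.2 kcal/mol to 23.0 kcal/mol.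

Now the transition states. In each member the reacting atoms form a ring of six atoms, endo. Along the path, the transition state is central in both members.

Next come the bonds, one at a time, and the bond orders are of Wiberg's kind, in the IAO basis, at B3LYP-D3(BJ)/def2-SVP. The swap was made beside C3, and so the bond to ask about next is C2-C3: how far has it come in each member? Then C5-O6, the new bond on the oxygen of the same aldehyde: how far has that one come? And how evenly do the two new bonds share the work? Side by side, the two members are about the same in the mean share of their change in bond order that the two forming bonds have made, the share of its change in bond order that C2-C3 has made, the share of its change in bond order that C5-O6 has made and the synchronicity, all at the transition state.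

Where does the step end? The products are `O=[N+]([O-])[C@H]1C=CCO[C@H]1Cc1ccc(Br)cc1` and `O=[N+]([O-])[C@H]1C=CCO[C@H]1CF`, each with the same ring and each still carrying its own group. For these two, the reaction energy in electronic energy between the separate, relaxed molecules of the two sides at ωB97M-V/def2-TZVP//B3LYP-D3(BJ)/def2-SVP in the gas phase for the 4-bromophenyl member, -27.9 kcal/mol, and that for the fluoro member, -27.8 kcal/mol, are about the same.

One further pair of barriers closes the comparison. The barrier in electronic energy above the separated molecules at B3LYP-D3(BJ)/def2-SVP in the gas phase for the fluoro member, 16.3 kcal/mol, is higher than that for the 4-bromophenyl member, 13.4 kcal/mol.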